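The forecaster could see the drawn structures, the list of bonds that change, and the method and medium. No energy, no length and no charge from the calculation was available to it. The starting material is `COCCNC=O`, and the product is `COC[CH-][NH2+]C=O`. With labels on the reacting atoms the step is `COC[CH2:1][NH:9][CH:3]=O>>COC[CH-:1][NH2+:9][CH:3]=O`. A hydrogen, H1, sits on the carbon C1, and C1 is bonded directly to the nitrogen N9, which also carries the formyl carbon C3. In this step C1-H1 breaks and N9-H1 forms. The product as drawn has a negative formal charge on C1 and a positive one on N9. The three reacting atoms C1, H1 and N9 make up a ring of three at the transition state.

The forecaster reasoned that separated charges would have nothing around them to steady them in this medium. It reasoned that the product should therefore be costly to reach. The forecaster argued that a hydrogen hopping between two directly bonded atoms would be forced into a tight, badly bent arrangement, and that this would add to the cost. The forecaster thought the carbon bearing the negative charge would get only weak help from its neighbours. It reasoned that the nitrogen lone pair would already be committed to the carbonyl group, so the nitrogen should be a poor place to put a proton. The forecaster concluded that the transition state should look like the product. It expected the bond from carbon to hydrogen to be stretched beyond its normal length and the bond from nitrogen to hydrogen to be close to its final length.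

Now to what the calculation gives, starting with geometry. The path begins with C1-H1 at 1.10 Å at the reactant end of the path. At the saddle point the calculation gives N9-H1 at 1.07 Å and C1-H1 at 1.63 Å at the transition state. The path finishes with N9-H1 at 1.02 Å at the product end of the path. The saddle point has a single imaginary frequency of 1046i cm-1, and of the stretching of the two forming and breaking bonds in the imaginary mode, C1-H1 makes up 91%.

A word on definitions: bond orders are Wiberg bond orders in the IAO basis and charges are IAO charges, at B3LYP-D3(BJ)/def2-SVP. The calculation gives a bond order of 0.68 for N9-H1 at the transition state and a bond order of 0.18 for C1-H1. Measured as progress, on average the two forming and breaking bonds stand at 79% of their change in bond order. The link from nitrogen to the formyl carbon shows a bond order of 0.97 for N9-C3. As for the course of events, along the path the bonds change in one stage. For the charges the calculation gives C1 with a charge of -0.14 e at the reactant end of the path and H1 with a charge of 0.13 e. At the saddle point it gives C1 with a charge of -0.42 e at the transition state and H1 with a charge of 0.34 e.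

The question of cost comes next, and the convention is this: what follows is electronic energy at ωB97M-V/def2-TZVP on geometries from B3LYP-D3(BJ)/def2-SVP in the gas phase wherever nothing else is named, with each barrier counted from the minimum at the reactant end of the path. The calculation gives a 96.9 kcal/mol barrier in electronic energy above the minimum at the reactant end of the path at ωB97M-V/def2-TZVP//B3LYP-D3(BJ)/def2-SVP in the gas phase. For the step from end to end it gives a reaction energy of 78.2 kcal/mol in electronic energy between the minima at the two ends of the path at ωB97M-V/def2-TZVP//B3LYP-D3(BJ)/def2-SVP in the gas phase.

That leaves the guesses, one at a time. On the position of the saddle point along the path, the blind forecast that the transition state would be late holds: the saddle point is late. On the energy, the blind forecast of 72.0 kcal/mol for the barrier in electronic energy above the minimum at the reactant end of the path at ωB97M-V/def2-TZVP//B3LYP-D3(BJ)/def2-SVP in the gas phase came out 24.9 kcal/mol too low. For the new bond to nitrogen, the blind forecast of 1.30 Å for N9-H1 at the transition state came out 0.23 Å too long. For the bond to carbon, the forecast of 1.45 Å for C1-H1 came out 0.18 Å too short.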